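`C1[O:4][C@H:8]1[C:9]#[CH:1]`

C1-O4 has to be made and C8-O4 has to be broken in `C1[O:4][C@H:8]1[C:9]#[CH:1]>>C1[O:4][CH:1]=[C:9]=[CH:8]1`: how far and which way does the barrier of this step differ between two levels of calculation, and what allowance does a next step of its class need? What changes in this step is this: a carbon-oxygen bond forms, a carbon-oxygen bond breaks, a carbon-carbon single bond becomes a double bond and a carbon-carbon triple bond becomes a double bond; the class of this step holds steps that start from one molecule, taken from two public data sets and computed anew, that share one pattern of such changes with it. In the steps of one class the same bonds change and the same ones share an atom; the members have at most 8 non-hydrogen atoms. The reactant is an epoxide whose three-membered ring holds O4, C8 and an unlabelled methylene carbon. C8 is a stereocentre and bears one hydrogen and an ethynyl group; within that group C9 is bonded to C8, and the terminal carbon C1 bears one hydrogen. C8-O4 breaks, which opens the epoxide ring, and C1-O4 forms at the terminal carbon. At the saddle point the reacting atoms O4, C8, C9 and C1 form a ring of four atoms. The product is a five-membered ring of the methylene carbon, O4, C1, C9 and C8. It is a cyclic allene: C1-C9, triple in the reactant, is now a double bond, C9-C8 rises to a double bond, and C9 bears no hydrogen. C1 now bears O4, and C8 bears no oxygen and is no longer a stereocentre. The geometries come from B3LYP-D3(BJ)/def2-SVP; the barriers, electronic energies in the gas phase, count from the minimum at the reactant end of the path. 66.5 kcal/mol at B3LYP/def2-SVP, 65.7 kcal/mol at B3LYP-D3(BJ)/def2-SVP: this step's barrier moves by -0.8 kcal/mol between the two. Among the 34 steps of its class computed alike the median move is -0.8 kcal/mol; between -1.4 kcal/mol and -0.5 kcal/mol lie eight of ten: this step lies inside that span. Take the barrier at B3LYP/def2-SVP of a next step computed alike and add the median of its class; the barrier at B3LYP-D3(BJ)/def2-SVP should lie within 0.6 kcal/mol of that: in the class itself that held for eight of ten or more of the steps. Taken as it is, this step's barrier at B3LYP/def2-SVP misses the one at B3LYP-D3(BJ)/def2-SVP by 0.8 kcal/mol; once the median is added the distance is 0.0 kcal/mol (the sum: 65.7 kcal/mol): within the allowance. The 34 steps counted include this step.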